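What do the drawings alone allow anyone to say? `[N-:3]=[N+:1]=[O:8]` is a chain of three atoms: N3 at one end with the formal negative charge, N1 in the middle with the formal positive charge, and O8 at the other end. `O=C(OCc1ccccc1)[CH:5]=[CH2:7]` has two alkene carbons of unequal dress. C7 is a bare methylene end, while C5 carries one hydrogen and the ester group, with the benzyl part on the far side of the carbonyl. One alkene carbon is substituted, and the two ends of the chain are different atoms. Which end of the chain meets which end of the alkene? The drawings pose that question and carry no number for it.

Two answers can be written down, and each closes a ring of five atoms. On the substituted carbon at nitrogen path, N3-C5 and O8-C7 are the new bonds: `[N-:3]=[N+:1]=[O:8].O=C(OCc1ccccc1)[CH:5]=[CH2:7]>>O=C(OCc1ccccc1)[C@H:5]1[N:3]=[N:1][O:8][CH2:7]1`. The ring of `O=C(OCc1ccccc1)[C@@H:5]1[CH2:7][O:8][N:1]=[N:3]1` runs C5, N3, N1, O8, C7, with the ester-bearing carbon bonded to nitrogen. On the substituted carbon at oxygen path, O8-C5 and N3-C7 are the new bonds: `[N-:3]=[N+:1]=[O:8].O=C(OCc1ccccc1)[CH:5]=[CH2:7]>>O=C(OCc1ccccc1)[C@@H:5]1[O:8][N:1]=[N:3][CH2:7]1`. The ring of `O=C(OCc1ccccc1)[C@H:5]1[CH2:7][N:3]=[N:1][O:8]1` runs C5, O8, N1, N3, C7, with the ester-bearing carbon bonded to oxygen. In both products C5-C7 drops to a single bond, and O8-N1 drops to a single bond.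

What has to be known, then? How far apart do the reacting atoms stand at each transition state? How much of each new bond exists there? How high is each barrier from the shared starting pair? And is any gap between the two barriers large enough to separate the paths?

Take the substituted carbon at nitrogen path. The reacting atoms form a ring of five atoms at its transition state, in the s-cis shape, and the optimised structure has lengths of 1.98 Å for O8-C7 and 2.06 Å for N3-C5 at the transition state of the substituted carbon at nitrogen path. A distance is one measure of a bond in the making; bond order is another, and bond orders are Wiberg bond orders in the IAO basis, at B3LYP-D3(BJ)/def2-SVP. Measured that way, on average the two forming bonds stand at 43% of their change in bond order at the transition state of the substituted carbon at nitrogen path.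

Now the substituted carbon at oxygen path, with the partners joined the other way round. Its transition state also has a ring of five reacting atoms and is also s-cis, and the calculation shows lengths of 2.11 Å for O8-C5 and 1.92 Å for N3-C7 at the transition state of the substituted carbon at oxygen path. Again by bond order, on average the two forming bonds stand at 42% of their change in bond order.

Those are geometries; the sceptic still needs energies, and both paths start from the same pair of molecules. Energies are given in electronic energy at ωB97M-V/def2-TZVP//B3LYP-D3(BJ)/def2-SVP in the gas phase, unless something else is named, and a barrier is counted from the separated molecules. With that convention in place, the question of height has its answer: the barrier in electronic energy above the separated molecules at ωB97M-V/def2-TZVP//B3LYP-D3(BJ)/def2-SVP in the gas phase on the substituted carbon at oxygen path, 28.4 kcal/mol, and that on the substituted carbon at nitrogen path, 27.7 kcal/mol, are about the same.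

How wide is the gap, and what may be made of it? The barrier in electronic energy above the separated molecules at ωB97M-V/def2-TZVP//B3LYP-D3(BJ)/def2-SVP in the gas phase of the substituted carbon at nitrogen path and that of the substituted carbon at oxygen path lie 0.7 kcal/mol apart, which counts as about the same. The verdict of the calculation is plain: the substituted carbon at nitrogen path and the substituted carbon at oxygen path lie too close to name a winner.

What of the far side of each barrier, the two ring products? The reaction energy in electronic energy between the separate, relaxed molecules of the two sides at ωB97M-V/def2-TZVP//B3LYP-D3(BJ)/def2-SVP in the gas phase on the substituted carbon at oxygen path, -8.4 kcal/mol, and that on the substituted carbon at nitrogen path, -7.7 kcal/mol, are about the same.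

Where, then, do the two transition states differ, if they differ at all? One question concerns their place along the path, between the starting pair and the ring: the transition state is central in both paths. A second concerns how evenly the two new bonds share the change in bond order at the saddle point. The synchronicity at the transition state of the substituted carbon at nitrogen path, 0.99, is larger than that at the transition state of the substituted carbon at oxygen path, 0.81.

One check remains for a sceptic: the two barriers once more, from the method behind the geometries. The barrier in electronic energy above the separated molecules at B3LYP-D3(BJ)/def2-SVP in the gas phase on the substituted carbon at oxygen path, 23.1 kcal/mol, and that on the substituted carbon at nitrogen path, 23.1 kcal/mol, are about the same.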